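`F/[CH:2]=[CH:4]/COC/[CH:3]=[CH:9]/[CH:6]=[CH:1]/Cl`

Student: When people quote "the barrier" of a step, what exactly is that number?

Tutor: Start with the bonds to be made, C3-C4 and C1-C2, in this step: `F/[CH:2]=[CH:4]/COC/[CH:3]=[CH:9]/[CH:6]=[CH:1]/Cl>>F[C@@H:2]1[C@H:4]2COC[C@H:3]2[CH:9]=[CH:6][C@H:1]1Cl`. As drawn, from left to right, this step is an intramolecular Diels-Alder reaction. Let us read the drawing slowly. One open chain runs through the whole reactant. C2 carries the fluorine, C1 carries the chlorine, and C4 and C3 are linked through two methylene groups and an oxygen atom. C3-C4 forms across that link, and C1-C2 forms between the two halogen-bearing carbons. In the same step, C3-C9 drops to a single bond, C6-C1 drops to a single bond, C4-C2 drops to a single bond, and C9-C6 rises to a double bond. The product is drawn with a six-membered carbon ring fused to a five-membered ring that holds the oxygen. The saddle point between the two ends has a cis ring fusion.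

Your question now breaks into smaller ones. How high does that saddle point stand? From which point is the height counted? What happens to the number when the level of theory changes and the geometries stay in place? And what happens when the medium changes?

We need a convention before any energy: unless the sentence names something else, read every energy as electronic energy at ωB97M-V/def2-TZVP on geometries from B3LYP-D3(BJ)/def2-SVP in the gas phase and every barrier as measured from the reactant at its lowest located minimum. Read that way, the step has a barrier of 28.6 kcal/mol in electronic energy above the reactant at its lowest located minimum at ωB97M-V/def2-TZVP//B3LYP-D3(BJ)/def2-SVP in the gas phase.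

Now the starting point. A path has a minimum at its reactant end, and that minimum is a starting point of its own. Counted from there, the step has a barrier of 25.9 kcal/mol in electronic energy above the minimum at the reactant end of the path at ωB97M-V/def2-TZVP//B3LYP-D3(BJ)/def2-SVP in the gas phase.

Next, keep the geometries and change the level of theory. Set side by side, the barrier in electronic energy above the reactant at its lowest located minimum in the gas phase, always with the saddle point and the minima on both sides as optimised at B3LYP-D3(BJ)/def2-SVP, comes to 23.8 kcal/mol at B3LYP-D3(BJ)/def2-SVP, 30.0 kcal/mol at B3LYP/6-31G(d), 23.8 kcal/mol at PBE0-D3(BJ)/def2-TZVP, 29.1 kcal/mol at ωB97X-D/6-311+G(d,p) and 28.6 kcal/mol at ωB97M-V/def2-TZVP. Each of these can also be read as a shift. With B3LYP-D3(BJ)/def2-SVP as the reference, B3LYP/6-31G(d)//B3LYP-D3(BJ)/def2-SVP gives a barrier, counted from the reactant at its lowest located minimum, that is 6.2 kcal/mol higher, in electronic energy in the gas phase. In the same way, with B3LYP-D3(BJ)/def2-SVP as the reference, ωB97X-D/6-311+G(d,p)//B3LYP-D3(BJ)/def2-SVP gives a barrier, counted from the reactant at its lowest located minimum, that is 5.3 kcal/mol higher, in electronic energy in the gas phase. Then, from B3LYP-D3(BJ)/def2-SVP to PBE0-D3(BJ)/def2-TZVP//B3LYP-D3(BJ)/def2-SVP the barrier, counted from the reactant at its lowest located minimum, moves by 0.0 kcal/mol: the two values count as about the same; both barriers are in electronic energy in the gas phase.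

Last, at B3LYP-D3(BJ)/def2-SVP, in electronic energy, a conductor-like polarizable continuum model of acetonitrile in place of the gas phase moves the barrier, counted from the reactant at its lowest located minimum, by 0.4 kcal/mol: the two values count as about the same. Then, at B3LYP-D3(BJ)/def2-SVP, in electronic energy, the SMD (solvation model based on density) continuum model of acetonitrile in place of the gas phase moves the barrier, counted from the reactant at its lowest located minimum, by 0.7 kcal/mol: the two values count as about the same. Then, at B3LYP-D3(BJ)/def2-SVP, in electronic energy, a conductor-like polarizable continuum model of toluene in place of the gas phase moves the barrier, counted from the reactant at its lowest located minimum, by 0.2 kcal/mol: the two values count as about the same. Then, at B3LYP-D3(BJ)/def2-SVP, in electronic energy, the SMD (solvation model based on density) continuum model of toluene in place of the gas phase moves the barrier, counted from the reactant at its lowest located minimum, by 0.2 kcal/mol: the two values count as about the same.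

Now for where the step leads. The path closes with a -40.2 kcal/mol reaction energy in electronic energy between the minima at the two ends of the path at B3LYP-D3(BJ)/def2-SVP in the gas phase. The step has a -45.0 kcal/mol reaction energy in electronic energy between the minima at the two ends of the path at ωB97M-V/def2-TZVP//B3LYP-D3(BJ)/def2-SVP in the gas phase.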